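`CC(C)O[C:5](=[O:4])[CH:7]=[C:9]=[O:6].C[C:8]#[CH:10]`

Which bonds have to be made and broken here, among O4, C5, C7 and C9 on the one side and C8 and C10 on the other? You read them off the labelled reaction: `CC(C)O[C:5](=[O:4])[CH:7]=[C:9]=[O:6].C[C:8]#[CH:10]>>CC(C)O[c:5]1[o:4][cH:10][c:8](C)[c:9](=[O:6])[cH:7]1`. The step drawn here, read from left to right, is a [4+2] cycloaddition of an alpha-oxoketene with an alkyne to a 4H-pyran-4-one.

Take the two molecules in turn. You can walk along `CC(C)O[C:5](=[O:4])[CH:7]=[C:9]=[O:6]` from the left: an isopropoxy group on C5, O4 double-bonded to C5, then C7 with its one hydrogen, then C9, and at the end O6 double-bonded to C9. C7 also has a double bond to C9, so C9 is the ketene carbon, with two double bonds and no hydrogen. C5 is the carbon of an ester group. The other molecule, `C[C:8]#[CH:10]`, is a three-carbon alkyne: C8 and C10 share the triple bond, C8 bears the methyl group and C10 bears a hydrogen.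

What has to be made? Two new bonds. O4-C10 forms, and C9-C8 forms. So the ester oxygen O4 ends up on the hydrogen-bearing alkyne carbon, and the ketene carbon C9 on the methyl-bearing one.

And what has to be broken? As drawn, no bond is lost outright; you see changes of order. O4-C5 drops to a single bond. C7-C9 drops to a single bond. C5-C7 rises to a double bond. The triple bond C10-C8 drops to a double bond. No hydrogen moves, and every atom of both molecules stays in the product.

What is new in `C[c:8]1[cH:10][o:4][c:5](OC(C)C)[cH:7][c:9]1=[O:6]`? A six-membered ring with one oxygen in it, closed by the two new bonds. C5 now bears the isopropoxy group beside the ring oxygen, C9 bears O6 as a ring ketone, C8 bears its methyl group, and C7 and C10 each bear their hydrogen.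

In this class two molecules meet at the saddle point; level, geometries and harmonic frequencies: B3LYP-D3(BJ)/def2-SVP; ideal gases, 298.15 K, 1 atm each; barriers count from the separated molecules. Added here are the changes in zero-point energy and thermal enthalpy and the entropy term, which is minus the temperature times the change in entropy. The barrier goes from 19.0 kcal/mol in electronic energy to 30.7 kcal/mol in free energy: by +11.7 kcal/mol. Two molecules become one unit at the saddle point, so free motion turns into vibration: the entropy term alone comes to +11.0 kcal/mol. 239 reactions counted for the class: a median correction of +12.7 kcal/mol, four in five between +11.4 kcal/mol and +13.9 kcal/mol; here it lies inside that range. For a further reaction of the class: its electronic barrier plus 12.7 kcal/mol, margin 1.3 kcal/mol: enough in at least four of five counted reactions. Here: 31.7 kcal/mol by the sum, 30.7 kcal/mol by the calculation: 1.0 kcal/mol apart, inside the margin. On the same geometries the more reliable ωB97M-V/def2-TZVP gives this step an electronic barrier of 27.4 kcal/mol.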